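`C/C(O)=[C:6](O)\[C:3]([OH:2])=[C:5](/C)N`

Start with the groups on the reacting atoms. C3 bears the hydroxyl oxygen O2, and its neighbour C5 bears a methyl group and an amino group. C6 bears a hydroxyl group and sits in a second carbon-carbon double bond, whose far carbon carries a methyl group and another hydroxyl group. The reaction as drawn is `C/C(O)=[C:6](O)\[C:3]([OH:2])=[C:5](/C)N>>[H]/[O+:2]=[C-:3]/[C:5](C)(N)/[C:6](O)=C(\C)O`. The steps classed with this one are steps that start from one molecule, taken from a public data set and computed anew; they share one pattern of bonds with it: a carbon-carbon bond forms, a carbon-carbon bond breaks, a carbon-oxygen single bond becomes a double bond and a carbon-carbon double bond becomes a single bond. Membership goes by the changing bonds and by which of them share an atom, not by what else the molecule bears; the largest member has 10 non-hydrogen atoms.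

The reactant is an open chain of six carbons with no formal charge, and its two carbon-carbon double bonds are joined through the single bond C6-C3. C3 has three neighbours, O2, C5 and C6, and bears no hydrogen. The step is a shift of C6 along the chain: C6-C3 breaks and C6-C5 forms. In the same step, C3-C5 drops to a single bond and C3-O2 rises to a double bond. At the saddle point C3, C5 and C6 form a three-membered ring, with O2 outside it. In the product, C5 bears four neighbours: its methyl group, its amino group, C3 and C6. C3 has two neighbours, O2 and C5, and is drawn with a formal minus charge. O2, which carries a hydrogen, is drawn with a formal plus charge.

Both barriers are electronic energies in the gas phase, counted from the minimum at the reactant end of the path, on geometries from B3LYP-D3(BJ)/def2-SVP. The barrier of this step: 58.0 kcal/mol at B3LYP-D3(BJ)/def2-SVP; 57.7 kcal/mol at ωB97M-V/def2-TZVP; the move, -0.3 kcal/mol. Among the 73 steps of its class computed alike the median move is -2.7 kcal/mol; between -4.4 kcal/mol and -0.3 kcal/mol lie eight of ten: this step lies at the upper edge of that span. The barrier at B3LYP-D3(BJ)/def2-SVP with the class's median added came within 2.4 kcal/mol of the barrier at ωB97M-V/def2-TZVP in eight of ten or more of these steps: allow for as much on a next step of the class. With nothing added this step's barriers at B3LYP-D3(BJ)/def2-SVP and at ωB97M-V/def2-TZVP lie 0.3 kcal/mol apart; with the median added the sum reads 55.3 kcal/mol and misses by 2.4 kcal/mol: within the allowance; on this step the median added makes the miss larger, not smaller. This step is itself among the 73 steps counted.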